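`F[C:6]F.C[Si](C)(C)[CH:1]=[C:4](C)C>>C[Si](C)(C)[C@@H:1]1[C:6](F)(F)[C:4]1(C)C`

`F[C:6]F.C[C:4](C)=[CH:1]Cl>>C[C:4]1(C)[C:6](F)(F)[C@@H:1]1Cl`

Read from left to right, both reactions drawn here are of one class: each is an addition of a singlet carbene to an alkene (cyclopropanation).

One thing separates the two structures: the group on C1 of the alkene. The trimethylsilyl member has a silicon atom there, carrying three methyl groups; the chloro member has a chlorine atom. Everything else is shared. The carbene partner in both is difluorocarbene, a single carbon, C6, bearing two fluorines and nothing else. Each alkene has the double bond C4-C1; C4 carries two methyl groups, and C1 carries a hydrogen and the varied group. Two bonds form in each reaction, C6-C4 and C6-C1, both at the carbene carbon. C4-C1 drops to a single bond. Nothing is drawn as breaking. The changed group thus sits directly on an atom that takes a new bond. Each product is a cyclopropane, a three-membered carbon ring. In it, C6 holds the two fluorines, C4 the two methyl groups, and C1 the hydrogen and either the trimethylsilyl or the chloro group.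

Two barriers that lie 1.0 kcal/mol or less apart count as too close to call; no structure is optimised anew for either level: the geometries are those of B3LYP-D3(BJ)/def2-SVP; either member's barrier starts from the separated molecules; electronic energy and the gas phase apply to every barrier here.

The barriers at M06-2X/def2-TZVP are 2.5 kcal/mol for the trimethylsilyl member and 7.9 kcal/mol for the chloro member; the trimethylsilyl member's is the lower by 5.4 kcal/mol.

At ωB97M-V/def2-TZVP, the trimethylsilyl member has a barrier of 4.9 kcal/mol and the chloro member one of 10.1 kcal/mol; the gap is 5.2 kcal/mol, and the lower barrier is the trimethylsilyl member's.

Set against M06-2X/def2-TZVP, ωB97M-V/def2-TZVP moves the trimethylsilyl member's barrier by +2.4 kcal/mol and the chloro member's by +2.2 kcal/mol; the chloro member's barrier less the trimethylsilyl member's makes a gap of +5.4 kcal/mol before the change and of +5.2 kcal/mol after, a move of 0.2 kcal/mol.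

Taking the counted pairs of the class together, 106 pairs of 76 reactions, 2.3 kcal/mol is the median size of a barrier's move and 0.1 kcal/mol that of a gap's; eight of ten gaps move by 0.2 kcal/mol or less; 76 of the pairs have a gap that is called at M06-2X/def2-TZVP: at ωB97M-V/def2-TZVP the order is kept in 71 of these, turned round in none and too close to call in 5; this pair is one of those counted.

Should a further pair of this class come up, take the gap at M06-2X/def2-TZVP as the estimate of the gap at ωB97M-V/def2-TZVP, usually to within 0.2 kcal/mol; the barriers themselves move at least twice as far: 2.3 kcal/mol in the median against 0.1 kcal/mol; these numbers are on the change of level alone, not on how true either level is.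

Here the gap moves by 0.2 kcal/mol, which is within the allowance of 0.2 kcal/mol; the order of the two holds, with the trimethylsilyl member the lower at M06-2X/def2-TZVP as at ωB97M-V/def2-TZVP.

How often such an estimate holds was counted on some computed cases of the class; for further cases it may hold less often.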